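The single change between `[N-:7]=[N+:3]=[N:2][C:5](=O)[c:4]1cccc(F)c1` and `COc1cccc[c:4]1[C:5](=O)[N:2]=[N+:3]=[N-:7]` is the aryl group on C5: 3-fluorophenyl in the one structure, 2-methoxyphenyl in the other. The reaction of the 3-fluorophenyl member, `O=[C:5]([N:2]=[N+:3]=[N-:7])[c:4]1cccc(F)c1>>[N:7]#[N:3].O=[C:5]=[N:2][c:4]1cccc(F)c1`, introduces the labels, and the 2-methoxyphenyl member carries the same labels on its reacting atoms. In each member C4-N2 forms, while C4-C5 and N2-N3 break, all in the same step. C5-N2 rises to a double bond, N3-N7 rises to a triple bond, and the nitrogen molecule leaves with N3 and N7.

Where does the change sit relative to these atoms? The substituent stands on no reacting atom, but its ring holds C4, an atom that gains one bond and gives up another. In the 2-methoxyphenyl member the methoxy group sits on the ring atom next to C4. In the 3-fluorophenyl member the fluorine sits on a ring atom with one ring carbon between it and C4.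

What does this exchange do to the barrier? Barriers are counted from the reactant at its lowest located minimum; unless something else is named they are given in electronic energy, in the gas phase, at ωB97M-V/def2-TZVP//B3LYP-D3(BJ)/def2-SVP. In the calculation, going from the 3-fluorophenyl member to the 2-methoxyphenyl member lowers the barrier in electronic energy above the reactant at its lowest located minimum at ωB97M-V/def2-TZVP//B3LYP-D3(BJ)/def2-SVP in the gas phase by 4.6 kcal/mol, from 31.9 kcal/mol to 27.3 kcal/mol.

The transition states come next. By bond order is meant the Wiberg bond order in the IAO basis, at B3LYP-D3(BJ)/def2-SVP. Two of the three forming and breaking bonds meet at C4, the atom that joins the ring to the reacting centre. The questions therefore open with C4-N2, go on to C4-C5, and then reach N2-N3. How long is each bond in the two saddle points, how much of its change has it made, and how evenly do the three change? Placed side by side, the two members are about the same in the C4-N2 distance, the C4-C5 distance, the N2-N3 distance, the mean share of their change in bond order that the three forming and breaking bonds have made and the synchronicity, all at the transition state.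

Each structure can also be read for its own order among the three bonds. At the transition state of the 3-fluorophenyl member, N2-N3 is further along than C4-N2, and at the transition state of the 3-fluorophenyl member, N2-N3 is further along than C4-C5. Turning to the methoxy-bearing ring, at the transition state of the 2-methoxyphenyl member, N2-N3 is further along than C4-N2, and N2-N3 is further along than C4-C5 at the transition state of the 2-methoxyphenyl member. As for the place of the saddle point on the path, the transition state is early in both members.

Where does each step end? The products are the nitrogen molecule and, in each member, the ring joined through C4 to N2, with N2 bonded to C5. For these two ends, the reaction energy in electronic energy between the separate, relaxed molecules of the two sides at ωB97M-V/def2-TZVP//B3LYP-D3(BJ)/def2-SVP in the gas phase for the 3-fluorophenyl member, -53.3 kcal/mol, is higher than that for the 2-methoxyphenyl member, -59.0 kcal/mol.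

A second pair of barriers belongs beside the pair already given: the barrier in electronic energy above the reactant at its lowest located minimum at B3LYP-D3(BJ)/def2-SVP in the gas phase for the 2-methoxyphenyl member, 36.2 kcal/mol, is lower than that for the 3-fluorophenyl member, 41.1 kcal/mol.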